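`C/[N+:2]([CH2-:3])=[CH:1]/C.CS[C:5]#[CH:6]>>CS[C:5]1=[CH:6][C@H:1](C)[N:2](C)[CH2:3]1`

`C/[N+:2]([CH2-:3])=[CH:1]/[C:4](C)=O.CS[C:5]#[CH:6]>>CS[C:5]1=[CH:6][C@@H:1]([C:4](C)=O)[N:2](C)[CH2:3]1`

The two reactions shown share their class: either one, taken from left to right as drawn, is a 1,3-dipolar cycloaddition of an azomethine ylide to an alkyne.

One group separates the two drawings: the methyl member carries a methyl group on C1, and the acetyl member carries an acetyl group there, bonded to C1 through its carbonyl carbon C4. On the left-hand side of each reaction stand two separate molecules. One is the ylide, with a methylene end C3 carrying the negative charge, a positive N2 bearing a methyl group, and a double bond from N2 to C1. The other is a terminal alkyne, with a triple bond between C5, which bears a methylthio group, and C6, which bears a hydrogen. On the right-hand side of each stands one molecule, a five-membered ring of C1, N2, C3, C5 and C6, with no formal charges. The ring has two new bonds, C1-C6 and C3-C5, in both members, and no bond of the left-hand side is gone. As drawn, C1-N2 is a single bond on the right-hand side, and C5-C6 is a double bond. The changed group sits directly on C1, one of the atoms that take a new bond, on both sides of the reaction. In the ring, that carbon lies between N2 and C6.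

Either member's reaction energy is a difference between the separate, relaxed molecules of the two sides: right-hand side less left-hand side; what is compared throughout is the reaction energy at B3LYP-D3(BJ)/def2-SVP in the gas phase; neither kind of energy has structures of its own: structures and harmonic frequencies are those of B3LYP-D3(BJ)/def2-SVP; a difference of 1.0 kcal/mol or less is too close to call; above that, the lower reaction energy is the more negative or less positive one; each free energy is that of ideal gases at 1 atm and 298.15 K; a product that is one molecule has less free motion than the two reactants had, and only the free energy counts that loss of entropy.

In electronic energy, -86.5 kcal/mol is computed as the reaction energy of the methyl member, -71.3 kcal/mol as that of the acetyl member; the difference comes to 15.2 kcal/mol, and the lower value belongs to the methyl member.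

Taken in free energy, the reaction energy is -67.0 kcal/mol in the methyl member's case and -53.9 kcal/mol in the acetyl member's: a difference of 13.1 kcal/mol, and the methyl member lies lower.

The difference, the acetyl member's reaction energy less the methyl member's, is itself a reaction energy: that of a formal exchange, the acetyl member's reaction run forwards and the methyl member's run backwards.

The methyl member's reaction energy shifts by +19.5 kcal/mol between electronic energy and free energy; the acetyl member's shifts by +17.4 kcal/mol: the difference goes from +15.2 kcal/mol to +13.1 kcal/mol, a change of 2.1 kcal/mol.

From 374 reactions of this class 545 pairs were formed and counted: signs aside, the median is 17.7 kcal/mol for a reaction energy's shift and 0.7 kcal/mol for a difference's change, and 1.6 kcal/mol bounds the change in eight pairs out of ten; ranking is possible in electronic energy for 468 pairs: in free energy the ranking comes out the same in 429, opposite in none, too close to call in 39; this pair was itself counted.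

In the case of one more pair from this class, the difference in free energy can be put equal to the one in electronic energy, a rule that is off by 1.6 kcal/mol or less eight times out of ten; the lower member stays the lower in 429 of 468 pairs that can be ranked; single reaction energies are shifted at least twice as much, 17.7 kcal/mol against 0.7 kcal/mol in the median; what is measured is the change of the kind of energy, not the error of the harmonic treatment.

The rule, applied to this pair, misses by 2.1 kcal/mol, outside the 1.6 kcal/mol allowed; and the methyl member keeps the lower reaction energy from electronic energy to free energy.

How often such an estimate holds was counted on some computed cases of the class; for further cases it may hold less often.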